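`CCC[C:1]([CH:6]=[CH2:8])=[CH2:3].N#C/[CH:5]=[CH:9]/Cl`

Let us start with the bonds. C8-C5 forms and C3-C9 forms; these are the two new single bonds that tie the two molecules into a ring. Inside the diene, C8-C6 drops to a single bond and C1-C3 drops to a single bond, while C6-C1 rises to a double bond. In the other molecule, C5-C9 drops to a single bond.

We draw the diene `[CH2:8]=[CH:6][C:1](=[CH2:3])CCC` on the left, with its propyl chain on C1, and on the right `N#C/[CH:5]=[CH:9]/Cl`, which bears the cyano group on C5 and the chlorine on C9. The whole step with labels is `CCC[C:1]([CH:6]=[CH2:8])=[CH2:3].N#C/[CH:5]=[CH:9]/Cl>>CCC[C:1]1=[CH:6][CH2:8][C@H:5](C#N)[C@@H:9](Cl)[CH2:3]1`. The product `CCC[C:1]1=[CH:6][CH2:8][C@H:5](C#N)[C@@H:9](Cl)[CH2:3]1` is a cyclohexene with the propyl group still on C1.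

At the saddle point the reacting atoms C1, C6, C8, C5, C9 and C3 form a ring of six atoms, and the arrangement is exo. That saddle point and the minima on both sides are optimised at B3LYP-D3(BJ)/def2-SVP; each of the other levels is a single point on those geometries.

What remains open on the whiteboard is this: how high is the barrier, and how does the number differ when we change the level on these same geometries? For the bookkeeping, what follows is electronic energy at B3LYP-D3(BJ)/def2-SVP in the gas phase wherever nothing else is named, with each barrier counted from the separated molecules.

We take the shifts in order of the levels' names. Set against B3LYP-D3(BJ)/def2-SVP, M06-2X/6-31G(d)//B3LYP-D3(BJ)/def2-SVP raises the barrier, counted from the separated molecules, by 3.0 kcal/mol, both in electronic energy in the gas phase. Set against B3LYP-D3(BJ)/def2-SVP, M06-2X/def2-TZVP//B3LYP-D3(BJ)/def2-SVP raises the barrier, counted from the separated molecules, by 6.1 kcal/mol, both in electronic energy in the gas phase. Turning to the next pair of levels, set against B3LYP-D3(BJ)/def2-SVP, ωB97X-D/def2-SVP//B3LYP-D3(BJ)/def2-SVP raises the barrier, counted from the separated molecules, by 4.7 kcal/mol, both in electronic energy in the gas phase. Set against B3LYP-D3(BJ)/def2-SVP, ωB97X-D/def2-TZVP//B3LYP-D3(BJ)/def2-SVP raises the barrier, counted from the separated molecules, by 8.1 kcal/mol, both in electronic energy in the gas phase.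

Now we write the barriers themselves in the same order: on the geometries optimised at B3LYP-D3(BJ)/def2-SVP, the saddle point's and those of the minima on both sides, the barrier in electronic energy above the separated molecules in the gas phase comes to 12.0 kcal/mol at B3LYP-D3(BJ)/def2-SVP, 15.1 kcal/mol at M06-2X/6-31G(d), 18.1 kcal/mol at M06-2X/def2-TZVP, 16.7 kcal/mol at ωB97X-D/def2-SVP and 20.1 kcal/mol at ωB97X-D/def2-TZVP.

How does the energy of the whole step come out at the geometry's own level? Here we find a reaction energy of -49.2 kcal/mol in electronic energy between the separate, relaxed molecules of the two sides at B3LYP-D3(BJ)/def2-SVP in the gas phase. The next two entries on the board are a reaction energy of -54.7 kcal/mol in electronic energy between the separate, relaxed molecules of the two sides at M06-2X/6-31G(d)//B3LYP-D3(BJ)/def2-SVP in the gas phase and a reaction energy of -48.5 kcal/mol in electronic energy between the separate, relaxed molecules of the two sides at M06-2X/def2-TZVP//B3LYP-D3(BJ)/def2-SVP in the gas phase. The last two entries are a reaction energy of -56.4 kcal/mol in electronic energy between the separate, relaxed molecules of the two sides at ωB97X-D/def2-SVP//B3LYP-D3(BJ)/def2-SVP in the gas phase and a reaction energy of -49.3 kcal/mol in electronic energy between the separate, relaxed molecules of the two sides at ωB97X-D/def2-TZVP//B3LYP-D3(BJ)/def2-SVP in the gas phase.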